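`C[c:8]1[n:1][n:2][n:6](-c2ccccc2-c2ccco2)[n:7]1`

On the ring as drawn, C8 carries a methyl group and N6 carries an aryl ring. That aryl ring has a furan ring on the carbon next to the one bonded to N6. The five-membered ring runs C8, N1, N2, N6, N7, with N7 sitting between C8 and N6. The reaction as drawn is `C[c:8]1[n:1][n:2][n:6](-c2ccccc2-c2ccco2)[n:7]1>>C[C:8]#[N+:7][N-:6]c1ccccc1-c1ccco1.[N:1]#[N:2]`. The step drawn here, read from left to right, is a loss of dinitrogen from a 2-substituted tetrazole to a nitrile imine. Two ring bonds break, C8-N1 and N6-N2. Atoms N1 and N2 leave as dinitrogen, and C8 and N7 end up joined by the triple bond drawn in the product.

From these structures one would expect the two breaking bonds to behave differently. The forecaster reasoned that N6-N2 should be weaker than C8-N1 as a nitrogen-nitrogen single bond. The forecaster argued that the aryl ring on N6 could take up the negative charge developing there. The methyl group on C8 was thought to give the C8-N1 side only mild help. N6-N2 would therefore be expected to lengthen first, with C8-N1 following. The forecaster pictured one continuous path with a single transition state and no intermediate. The forecaster judged the step to be endothermic, so it expected a late transition state. The forecaster guessed a figure for the barrier in electronic energy as well.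

Now to the calculation. Here, the level is B3LYP-D3(BJ)/def2-SVP in the gas phase, the energies are given in electronic energy and a barrier is counted from the minimum at the reactant end of the path, unless something else is named. Throughout, the bond orders are of Wiberg's kind, in the IAO basis.

Take the two ring bonds, C8-N1 and N6-N2: the point at 3% of the stretch of the path in which the bonds change has an electronic energy at B3LYP-D3(BJ)/def2-SVP in the gas phase of 9.2 kcal/mol above the minimum at the reactant end of the path, with 1.37 Å for C8-N1 (bond order 1.27), 1.44 Å for N6-N2 (1.15). Where does the transition state lie? The transition state lies at 60% of the stretch of the path in which the bonds change. Back on C8-N1 and N6-N2, the point at 60% of the stretch of the path in which the bonds change has an electronic energy at B3LYP-D3(BJ)/def2-SVP in the gas phase of 34.3 kcal/mol above the minimum at the reactant end of the path, with 1.76 Å for C8-N1 (bond order 0.56), 2.21 Å for N6-N2 (0.30). The blind forecast that the transition state would be late holds: at the transition state the two breaking bonds stand, on average, at 67% of their change in bond order; under 40% counts as early and over 60% as late, so it is late; the per cent of the stretch measures something else, the place on the way.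

Do the two bonds change at once or one after the other? The blind forecast that N6-N2 would change before C8-N1 along the path holds: along the path C8-N1 lags behind N6-N2. In numbers, N6-N2 has made half of its change by 31% of the stretch of the path in which the bonds change, while C8-N1 has made half of its change by 55% of that stretch. As to the shape of the path, the blind forecast that the path would run in one stage holds: the path runs in one stage.

How high is the climb? The calculation gives a barrier that comes to 43.8 kcal/mol above the minimum at the reactant end of the path, in electronic energy at ωB97M-V/def2-TZVP//B3LYP-D3(BJ)/def2-SVP in the gas phase. The path itself carries a barrier that comes to 34.3 kcal/mol above the minimum at the reactant end of the path, in electronic energy at B3LYP-D3(BJ)/def2-SVP in the gas phase. The blind forecast of 40.0 kcal/mol for the barrier in electronic energy above the minimum at the reactant end of the path at B3LYP-D3(BJ)/def2-SVP in the gas phase was 5.7 kcal/mol too high.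

The path goes on beyond the point at 60% of the stretch of the path in which the bonds change: the energy there is still 21.1 kcal/mol above the minimum at the product end of the path. For the whole step the calculation shows a reaction energy that comes to 13.2 kcal/mol between the minima at the two ends of the path, in electronic energy at B3LYP-D3(BJ)/def2-SVP in the gas phase.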